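`O=C[C:3]([CH:4]=[CH2:8])=[CH2:7].Fc1ccc([CH:9]=[O:2])cc1`

Six reacting atoms, C3, C4, C7, C8, C9 and O2, form the ring at the saddle point of `O=C[C:3]([CH:4]=[CH2:8])=[CH2:7].Fc1ccc([CH:9]=[O:2])cc1>>O=C[C:3]1=[CH:4][CH2:8][O:2][C@@H:9](c2ccc(F)cc2)[CH2:7]1`. As drawn, from left to right, this step is a hetero-Diels-Alder reaction of a diene with a heterodienophile.

The diene `O=C[C:3]([CH:4]=[CH2:8])=[CH2:7]` carries a formyl group on C3. As drawn, C3 is doubly bonded to C7 and singly bonded to C4, and C4 is doubly bonded to C8. The aldehyde `Fc1ccc([CH:9]=[O:2])cc1` brings the double bond C9-O2 and a fluorinated aryl group on C9. Two bonds form, C7-C9 and C8-O2. C9-O2 drops to a single bond, as do C7-C3 and C4-C8, and C3-C4 rises to a double bond. In the drawn product `O=C[C:3]1=[CH:4][CH2:8][O:2][C@@H:9](c2ccc(F)cc2)[CH2:7]1`, these atoms make up a six-membered ring that contains O2.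

The transition state has the endo shape. The saddle point and the minima on both sides were optimised at B3LYP-D3(BJ)/def2-SVP, and each other level named here is a single point on those structures. What barrier does this step have at the geometry's own level? What do the other levels give on the same structures?

Barriers are counted from the separated molecules; unless something else is named they are given in electronic energy, in the gas phase, at B3LYP-D3(BJ)/def2-SVP. The geometry's own level yields a barrier of 18.7 kcal/mol at B3LYP-D3(BJ)/def2-SVP in the gas phase, in electronic energy, above the separated molecules. A first single point gives a barrier of 21.8 kcal/mol at M06-2X/6-311+G(d,p)//B3LYP-D3(BJ)/def2-SVP in the gas phase, in electronic energy, above the separated molecules. With the basis set changed, the same geometries give a barrier of 23.5 kcal/mol at M06-2X/def2-TZVP//B3LYP-D3(BJ)/def2-SVP in the gas phase, in electronic energy, above the separated molecules. Another functional with that same basis set gives a barrier of 19.1 kcal/mol at PBE0-D3(BJ)/def2-TZVP//B3LYP-D3(BJ)/def2-SVP in the gas phase, in electronic energy, above the separated molecules.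

Now the reaction energies, in the same order. The calculation at the geometry's own level yields a -25.8 kcal/mol reaction energy at B3LYP-D3(BJ)/def2-SVP in the gas phase, in electronic energy, between the separate, relaxed molecules of the two sides. The first single point gives a -28.5 kcal/mol reaction energy at M06-2X/6-311+G(d,p)//B3LYP-D3(BJ)/def2-SVP in the gas phase, in electronic energy, between the separate, relaxed molecules of the two sides. The changed basis set gives a -27.5 kcal/mol reaction energy at M06-2X/def2-TZVP//B3LYP-D3(BJ)/def2-SVP in the gas phase, in electronic energy, between the separate, relaxed molecules of the two sides. The other functional gives a -30.0 kcal/mol reaction energy at PBE0-D3(BJ)/def2-TZVP//B3LYP-D3(BJ)/def2-SVP in the gas phase, in electronic energy, between the separate, relaxed molecules of the two sides.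

How far does each single-point barrier lie from the barrier at the geometry's own level? For the first single point, from B3LYP-D3(BJ)/def2-SVP to M06-2X/6-311+G(d,p)//B3LYP-D3(BJ)/def2-SVP the barrier, counted from the separated molecules, rises by 3.1 kcal/mol; both barriers are in electronic energy in the gas phase. For the changed basis set, from B3LYP-D3(BJ)/def2-SVP to M06-2X/def2-TZVP//B3LYP-D3(BJ)/def2-SVP the barrier, counted from the separated molecules, rises by 4.8 kcal/mol; both barriers are in electronic energy in the gas phase. For the other functional, from B3LYP-D3(BJ)/def2-SVP to PBE0-D3(BJ)/def2-TZVP//B3LYP-D3(BJ)/def2-SVP the barrier, counted from the separated molecules, moves by 0.4 kcal/mol, which counts as about the same; both barriers are in electronic energy in the gas phase.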